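`N#C[C:9]#[N+:2][O-:1].COC(=O)[C:4](F)=[CH2:6]`

Two bonds have to be made: C9-C6 forms and O1-C4 forms. No bond breaks. The partners are `N#C[C:9]#[N+:2][O-:1]` and `COC(=O)[C:4](F)=[CH2:6]`. In the first molecule O1, N2 and C9 stand in a row, O1 with a formal negative charge, N2 with a formal positive one, and C9 carries a cyano group. In the second molecule C6 is a methylene end, and C4 bears both the fluorine and the methyl ester group.

What happens to the multiple bonds between the reacting atoms? C9-N2 drops to a double bond. C6-C4 drops to a single bond. The product `COC(=O)[C@:4]1(F)[O:1][N:2]=[C:9](C#N)[CH2:6]1` is a ring of five atoms as drawn, with C4 now attached to O1, C6, fluorine and the ester group.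

What does the saddle point look like? There the reacting atoms form a ring of five atoms, and the ester carbonyl group is s-cis to the reacting C6-C4 double bond. The geometry of this saddle point, and of the minima on both sides, was optimised at B3LYP-D3(BJ)/def2-SVP in the gas phase. All other levels are single points on those structures.

How high is the barrier at the geometry's own level, and what do the other levels make of it? A convention comes before any energy: what follows is electronic energy at B3LYP-D3(BJ)/def2-SVP in the gas phase wherever nothing else is named, with each barrier counted from the separated molecules. The climb to the saddle point comes out as an 8.2 kcal/mol barrier in electronic energy above the separated molecules at B3LYP-D3(BJ)/def2-SVP in the gas phase.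

What do the other basis sets give with the same functional? One single point yields a 6.3 kcal/mol barrier in electronic energy above the separated molecules at B3LYP-D3(BJ)/6-31G(d)//B3LYP-D3(BJ)/def2-SVP in the gas phase. Another yields a 10.2 kcal/mol barrier in electronic energy above the separated molecules at B3LYP-D3(BJ)/def2-TZVP//B3LYP-D3(BJ)/def2-SVP in the gas phase.

And the two remaining levels? One of them has a 9.9 kcal/mol barrier in electronic energy above the separated molecules at PBE0-D3(BJ)/def2-TZVP//B3LYP-D3(BJ)/def2-SVP in the gas phase. For the other the result is a 12.7 kcal/mol barrier in electronic energy above the separated molecules at ωB97X-D/6-311+G(d,p)//B3LYP-D3(BJ)/def2-SVP in the gas phase.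

How does the product side lie? The geometry's own level finds a reaction energy of -44.3 kcal/mol in electronic energy between the separate, relaxed molecules of the two sides at B3LYP-D3(BJ)/def2-SVP in the gas phase. Next come a reaction energy of -48.4 kcal/mol in electronic energy between the separate, relaxed molecules of the two sides at B3LYP-D3(BJ)/6-31G(d)//B3LYP-D3(BJ)/def2-SVP in the gas phase and a reaction energy of -41.3 kcal/mol in electronic energy between the separate, relaxed molecules of the two sides at B3LYP-D3(BJ)/def2-TZVP//B3LYP-D3(BJ)/def2-SVP in the gas phase. The remaining two levels have a reaction energy of -50.0 kcal/mol in electronic energy between the separate, relaxed molecules of the two sides at PBE0-D3(BJ)/def2-TZVP//B3LYP-D3(BJ)/def2-SVP in the gas phase and a reaction energy of -50.6 kcal/mol in electronic energy between the separate, relaxed molecules of the two sides at ωB97X-D/6-311+G(d,p)//B3LYP-D3(BJ)/def2-SVP in the gas phase.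

Which way, and by how much, does each level shift the barrier? Set against B3LYP-D3(BJ)/def2-SVP, B3LYP-D3(BJ)/6-31G(d)//B3LYP-D3(BJ)/def2-SVP lowers the barrier, counted from the separated molecules, by 1.8 kcal/mol, both in electronic energy in the gas phase. Set against B3LYP-D3(BJ)/def2-SVP, B3LYP-D3(BJ)/def2-TZVP//B3LYP-D3(BJ)/def2-SVP raises the barrier, counted from the separated molecules, by 2.0 kcal/mol, both in electronic energy in the gas phase. Set against B3LYP-D3(BJ)/def2-SVP, PBE0-D3(BJ)/def2-TZVP//B3LYP-D3(BJ)/def2-SVP raises the barrier, counted from the separated molecules, by 1.7 kcal/mol, both in electronic energy in the gas phase. Set against B3LYP-D3(BJ)/def2-SVP, ωB97X-D/6-311+G(d,p)//B3LYP-D3(BJ)/def2-SVP raises the barrier, counted from the separated molecules, by 4.6 kcal/mol, both in electronic energy in the gas phase.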